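What did the forecaster have in front of it? Only drawn structures, the list of bonds that change, the method and the questions. It had no energy, no length, no charge. I start from the same place.

The reactant is `O=C1CC1(O)O`, with labels `O=[C:8]1[CH2:7][C:3]1(O)O`. It is a ring of three carbons. C8 is the carbonyl carbon. C7 is the methylene carbon and bears H7. C3 bears two hydroxyl groups. The product is `O=[C:8]=[CH:7][CH:3](O)O`. I read off what has to happen. C3-C8 breaks, and the ring is open. C7-H7 breaks. C3-H7 forms, and the hydrogen now sits on the carbon with the two hydroxyl groups. C7-C8 rises to a double bond, next to the carbonyl double bond that C8 keeps. The reacting atoms are H7, C7, C8 and C3. That much is on the page for anyone.

Now the forecast, step by step. The forecaster reasoned that C3-C8 would stretch early in the event. It thought that C3 would then be short of electrons and steadied by the lone pairs of its two oxygens. It pictured H7 moving as a hydride toward that carbon. From this the forecaster inferred that the ring bond should be stretched beyond a normal single bond at the saddle point, though not yet severed. The hydrogen was expected to sit roughly midway between C7 and C3. On the barrier, the forecaster judged that a hydrogen shift between neighbouring carbons would be costly in itself. It expected the hydroxyl groups and the opening of the small ring to take something off that cost. On the position of the saddle point, the forecaster argued that energy release would pull one way, and that an evenly shared hydrogen would pull the other. It would therefore lie in the middle of the path.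

I turn to the calculation. Geometry comes before energy. I take the hydrogen. The optimised saddle point has C3-H7 at 1.20 Å at the transition state, against C3-H7 at 1.11 Å at the product end of the path. For this new bond, the blind forecast of 1.40 Å for C3-H7 at the transition state came out 0.20 Å too long. The bond that H7 leaves stood as C7-H7 at 1.10 Å at the reactant end of the path. At the saddle point, C7-H7 at the transition state, 1.52 Å, is longer than C3-H7, 1.20 Å.

Next the ring bond. In the reactant minimum I find C3-C8 at 1.49 Å at the reactant end of the path, and further on C3-C8 at 1.53 Å at the transition state. The forecast of 2.10 Å for C3-C8 came out 0.57 Å too long.

Lengths are one measure. I want bond orders too, and a convention has to come in: the charges are IAO charges and the bond orders are of Wiberg's kind, in the IAO basis, at B3LYP-D3(BJ)/def2-SVP. For the hydrogen's two bonds, C3-H7 has made 70% of its change in bond order at the transition state, and C7-H7 has made 71% of its change in bond order. For the ring bond, C3-C8 has made 8% of its change in bond order. The sequence on the path goes with that: along the path C3-H7 changes before C3-C8, and along the path C3-C8 lags behind C7-H7. The ring bond thus stretches later in the event than the forecaster had guessed. The remaining bond appears as C7-C8 with a bond order of 1.29 at the transition state. The spread among these bonds is expressed by a synchronicity of 0.58 at the transition state. As to stages, the path runs in one stage.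

Where does that place the saddle point on the path? I take the mean: on average the three forming and breaking bonds stand at 50% of their change in bond order at the transition state. On the position, then, the blind forecast that the transition state would be central holds: this is a central transition state.

Energy is the remaining question. The convention: barriers are counted from the minimum at the reactant end of the path; unless something else is named they are given in electronic energy, in the gas phase, at M06-2X/def2-TZVP//B3LYP-D3(BJ)/def2-SVP. Across the whole step the calculation gives a -26.3 kcal/mol reaction energy in electronic energy between the minima at the two ends of the path at M06-2X/def2-TZVP//B3LYP-D3(BJ)/def2-SVP in the gas phase. The climb to the four-membered arrangement of H7, C7, C8 and C3 comes out as a 59.6 kcal/mol barrier in electronic energy above the minimum at the reactant end of the path at M06-2X/def2-TZVP//B3LYP-D3(BJ)/def2-SVP in the gas phase. Set against that number, the blind forecast of 48.0 kcal/mol for the barrier in electronic energy above the minimum at the reactant end of the path at M06-2X/def2-TZVP//B3LYP-D3(BJ)/def2-SVP in the gas phase came out 11.6 kcal/mol too low.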